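In the step `O[CH:7]=[O:8].[H]/N=[C:4](/C)[NH2:5]>>[H]/N=[C:4](/C)[O:8][CH:7](O)[NH2:5]`, which bonds change between which atoms, and how far does its barrier depend on the kind of calculation?

N5-C7 and C4-O8 have to form, C4-N5 has to break, and C7-O8 drops to a single bond. The steps of its class are taken from two public data sets and computed anew: those in which the same pattern of bonds between the same elements forms, breaks and changes in order.

One reactant, `O[CH:7]=[O:8]`, is formic acid. Its C7 carries one hydrogen, a hydroxyl group and O8, the carbonyl oxygen, which is joined to C7 by the double bond. The other reactant, `[H]/N=[C:4](/C)[NH2:5]`, is acetamidine. Its C4 carries a methyl group, an imine nitrogen with one hydrogen on it, and N5, an amino nitrogen with two hydrogens on it. As drawn, C4 is therefore joined to two nitrogens and C7 to two oxygens. Neither molecule bears a formal charge, and the two combine into one product with no atom lost.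

The four labelled atoms are two carbons, one nitrogen and one oxygen. C4 gives up N5 and takes on O8, while C7 keeps O8 and takes on N5. At the saddle point the reacting atoms form a ring of four atoms: C4, N5, C7 and O8. The methyl group, the imine nitrogen and the hydroxyl group stay on the carbons that held them, and N5 keeps both its hydrogens.

The product, `[H]/N=[C:4](/C)[O:8][CH:7](O)[NH2:5]`, is new in N5-C7 and C4-O8. C7 now bears its hydrogen, its hydroxyl group, the amino group of N5 and O8, all by single bonds. C4 now bears the methyl group, the imine nitrogen and O8, which bridges the two carbons.

Electronic energies in the gas phase, barriers from the separated molecules; both levels on geometries from B3LYP-D3(BJ)/def2-SVP. 50.7 kcal/mol at M06-2X/def2-TZVP, 50.5 kcal/mol at ωB97M-V/def2-TZVP: this step's barrier moves by -0.2 kcal/mol between the two. Among the 121 steps of its class computed alike the median move is -1.0 kcal/mol; between -2.4 kcal/mol and -0.1 kcal/mol lie eight of ten: this step lies inside that span. Add the class's median to a barrier at M06-2X/def2-TZVP: in eight of ten or more of these steps the sum lay within 1.4 kcal/mol of the barrier at ωB97M-V/def2-TZVP; on a next step of the class allow for as much. For this step too the sum came within the allowance: 49.7 kcal/mol, 0.8 kcal/mol from its barrier at ωB97M-V/def2-TZVP; taken as it is, the barrier at M06-2X/def2-TZVP misses that at ωB97M-V/def2-TZVP by 0.2 kcal/mol; this step is one of the 121 steps counted.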